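A forecaster looking at this step has the drawn structures, the bonds that change, the level and the medium, and it has no number of the calculation. The step as drawn is `NC[C:3](=O)[CH2:5][CH3:4]>>NC[CH:3]=O.[CH2:4]=[CH2:5]`. In the ketone, C3 is the carbonyl carbon. It bears the aminomethyl group and C5, and C4 is the methyl end of the ethyl chain that carries H4. C3-H4 forms, C4-H4 breaks and C5-C3 breaks, while C5-C4 rises to a double bond. The atoms C3, C5, C4 and H4 make up a ring of four atoms at the transition state. The aminomethyl group and the carbonyl oxygen stand outside that ring, and the ethyl chain leaves as ethylene.

The forecaster reasoned that a hydrogen transfer through a ring of four atoms would be costly. It expected the angles at H4 to be far from linear. The forecaster expected the carbonyl pi system on C3 to offer little help. It judged that the barrier would be typical of a four-center elimination from a ketone. On the shape of the saddle point, the forecaster reasoned that the step would cost energy overall because C5-C3 and C4-H4 would be traded for a pi bond in C5-C4 and for C3-H4. It concluded that the saddle point would be central. The forecaster pictured H4 equidistant from C4 and C3. It expected C3-H4 and C4-H4 to be stretched to one common length.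

Now the calculation. Unless something else is named, an energy here is an electronic energy at M06-2X/def2-TZVP on geometries from B3LYP-D3(BJ)/def2-SVP in the gas phase, and a barrier is counted from the minimum at the reactant end of the path. How high is the climb? Keeping the structures of the saddle point and of the minima on both sides as B3LYP-D3(BJ)/def2-SVP gave them, the barrier in electronic energy above the minimum at the reactant end of the path in the gas phase is 79.4 kcal/mol at B3LYP-D3(BJ)/def2-SVP, 82.2 kcal/mol at ωB97M-V/def2-TZVP and 81.0 kcal/mol at M06-2X/def2-TZVP. The blind forecast of 78.0 kcal/mol for the barrier in electronic energy above the minimum at the reactant end of the path at M06-2X/def2-TZVP//B3LYP-D3(BJ)/def2-SVP in the gas phase was 3.0 kcal/mol too low. The energy balance of the whole step comes out as a reaction energy of 27.4 kcal/mol in electronic energy between the minima at the two ends of the path at M06-2X/def2-TZVP//B3LYP-D3(BJ)/def2-SVP in the gas phase.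

Next come the two distances to H4. Next to C3-H4 at 1.13 Å at the product end of the path, the optimised structure has C3-H4 at 1.26 Å at the transition state. The forecast of 1.45 Å for C3-H4 was 0.19 Å too long. For the bond that H4 leaves, the calculation has C4-H4 at 1.10 Å at the reactant end of the path and C4-H4 at 1.64 Å at the transition state. The forecast of 1.45 Å for C4-H4 was 0.19 Å too short. Set side by side, C3-H4 at the transition state, 1.26 Å, is shorter than C4-H4, 1.64 Å. The carbon-carbon bond that breaks runs from C5-C3 at 1.52 Å at the reactant end of the path to C5-C3 at 1.82 Å at the transition state.

The structure at the saddle point has a single imaginary frequency of 1130i cm-1. Within that mode, C4-H4 makes up 64% of the stretching of the three forming and breaking bonds in the imaginary mode. The remainder divides as follows: C3-H4 makes up 28% of the stretching of the three forming and breaking bonds in the imaginary mode, and C5-C3 makes up 8% of the stretching of the three forming and breaking bonds in the imaginary mode. Over the whole path, along the path the bonds change in one stage.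

How far has each bond come? The bond orders are of Wiberg's kind, in the IAO basis and the charges are IAO charges, at B3LYP-D3(BJ)/def2-SVP. The saddle point carries a bond order of 0.60 for C3-H4 at the transition state, a bond order of 0.24 for C4-H4 and a bond order of 0.58 for C5-C3. The ethylene unit has a bond order of 1.26 for C5-C4. The atoms that exchange H4 carry charges as well: H4 has 0.12 e on H4 at the reactant end of the path and 0.06 e on H4 at the transition state. On the methyl end of the chain stand -0.37 e on C4 at the reactant end of the path and -0.17 e on C4 at the transition state, and the carbonyl carbon has 0.36 e on C3 at the reactant end of the path and 0.25 e on C3 at the transition state. In terms of progress, C3-H4 has made 67% of its change in bond order, and C4-H4 has made 75% of its change in bond order. For the carbon-carbon bond that breaks, C5-C3 has made 40% of its change in bond order. Over all three, the three forming and breaking bonds have made 60% of their change in bond order on average. As to where the saddle point stands along the path, the blind forecast that the transition state would be central does not hold: the saddle point is late.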